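How much does the barrier of this step depend on the level of theory you pick?

Good question, and we start with the drawing, ahead of any energy: `C[C:4](C)(/[CH:8]=[CH:3]/C=O)[S:5][C:7]#[N:2]>>C[C:4](C)=[CH:8][C@@H:3](C=O)[N:2]=[C:7]=[S:5]`. On the left, C4 carries two methyl groups and the sulfur atom S5, and S5 carries C7, the carbon of a cyano group that ends in N2. Next to C4 stands C8, joined by a double bond to C3, and C3 carries the aldehyde group. On the right, N2 sits on C3, C7 lies between N2 and S5, and the double bond now joins C4 and C8.

Now read off what has to happen. N2-C3 forms and S5-C4 breaks. In the same step C8-C3 drops to a single bond, C4-C8 rises to a double bond and C7-S5 rises to a double bond, while the triple bond N2-C7 becomes a double bond. The step drawn here, read from left to right, is a [3,3]-sigmatropic rearrangement of an allylic cyanate or thiocyanate to an isocyanate or isothiocyanate. At the saddle point the reacting atoms form a ring of six atoms: N2, C7, S5, C4, C8 and C3.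

That saddle point and the minima on both sides were optimised at B3LYP-D3(BJ)/def2-SVP, in gas phase. Every other level here is a single point on those same geometries. Your question then becomes two. What does each of those levels do to the barrier of this one saddle point, and what value does the barrier take at each?

For the energies, here the level is B3LYP-D3(BJ)/def2-SVP in the gas phase, energies are told in electronic energy and a barrier is measured from the reactant at its lowest located minimum, save where something else is named.

Take the shifts ahead of the values. One single point swaps the basis set alone: set against B3LYP-D3(BJ)/def2-SVP, B3LYP-D3(BJ)/6-31G(d)//B3LYP-D3(BJ)/def2-SVP moves the barrier, counted from the reactant at its lowest located minimum, by 0.5 kcal/mol: the two values count as about the same; both barriers are in electronic energy in the gas phase. The next level puts a new functional on that second basis set: set against B3LYP-D3(BJ)/def2-SVP, M06-2X/6-31G(d)//B3LYP-D3(BJ)/def2-SVP raises the barrier, counted from the reactant at its lowest located minimum, by 8.4 kcal/mol; both barriers are in electronic energy in the gas phase. The third level keeps the new functional and takes a third basis set: set against B3LYP-D3(BJ)/def2-SVP, M06-2X/def2-TZVP//B3LYP-D3(BJ)/def2-SVP raises the barrier, counted from the reactant at its lowest located minimum, by 10.0 kcal/mol; both barriers are in electronic energy in the gas phase.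

Now for the values themselves, level by level and in that same order. The barrier in electronic energy above the reactant at its lowest located minimum in the gas phase, always with the saddle point and the minima on both sides as optimised at B3LYP-D3(BJ)/def2-SVP, comes to 15.8 kcal/mol at B3LYP-D3(BJ)/def2-SVP, 15.3 kcal/mol at B3LYP-D3(BJ)/6-31G(d), 24.2 kcal/mol at M06-2X/6-31G(d) and 25.8 kcal/mol at M06-2X/def2-TZVP.

The same levels also speak about the two ends of the step, the reactant `CC(C)(/C=C/C=O)SC#N` and the product `CC(C)=C[C@@H](C=O)N=C=S`. The geometry's own level comes with a -8.1 kcal/mol reaction energy at B3LYP-D3(BJ)/def2-SVP in the gas phase, in electronic energy, between the reactant and the product, each at its lowest located minimum. Swapping the basis set gives a -5.9 kcal/mol reaction energy at B3LYP-D3(BJ)/6-31G(d)//B3LYP-D3(BJ)/def2-SVP in the gas phase, in electronic energy, between the reactant and the product, each at its lowest located minimum. Then comes a -3.6 kcal/mol reaction energy at M06-2X/6-31G(d)//B3LYP-D3(BJ)/def2-SVP in the gas phase, in electronic energy, between the reactant and the product, each at its lowest located minimum. The third single point gives a -1.8 kcal/mol reaction energy at M06-2X/def2-TZVP//B3LYP-D3(BJ)/def2-SVP in the gas phase, in electronic energy, between the reactant and the product, each at its lowest located minimum.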